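Can you walk me through this rearrangement and tell me what to watch along its path?

Gladly. Let us start from the drawing, with the reacting atoms labelled: `C[C:2](=O)[N:1](C)[C:6](C)=[CH2:8]>>C[C:2](=O)[CH2:8]/[C:6](C)=[N:1]\C`. On the left, N1 carries three groups: a methyl group, the acetyl group through its carbonyl carbon C2, and the alkene carbon C6. C6 in turn bears a methyl group and is double-bonded to the methylene end C8. On the right, C2 still has its methyl group and its oxygen, but its other partner is now C8, and C8 is joined to C6. N1 keeps its methyl group and is double-bonded to C6. The three methyl groups and the carbon-oxygen double bond of the acetyl group are drawn the same on both sides.

Now notice what links the two ends. C6 stands between N1 and C8, so those two atoms are not bonded to each other, and C2 has to pass across the chain N1, C6, C8. Four bonds are in play. C8-C2 forms and C2-N1 breaks. C6-N1 rises to a double bond and C8-C6 drops to a single bond. In the transition state the reacting atoms C2, N1, C6 and C8 form a ring of four atoms.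

Let us hear the reasoning of a blind forecast made from the structures alone. The forecaster judged a ring of this size to be electronically unfavourable for such a shift. It reasoned that polar help would offset some of that cost. C8 should act as a nucleophile toward the electrophilic C2, and the carbonyl oxygen should take up negative charge as the new bond begins. From these two effects the forecaster inferred a value for the barrier. On the sequence, the forecaster expected C8-C2 to change before C2-N1. It reasoned that the amide bond would resist breaking until the new bond had largely formed. The forecaster expected no discrete tetrahedral intermediate, and it concluded that the path would run in one stage. The loss at the amide should roughly be balanced by the new carbon-carbon bond and the imine, and the transition state should then sit near the middle of the path.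

Now follow the path itself. Energies are given in electronic energy at B3LYP-D3(BJ)/def2-SVP in the gas phase, unless something else is named, and a barrier is counted from the minimum at the reactant end of the path. Bond orders are Wiberg bond orders in the IAO basis and charges are IAO charges. Take C2 and its two partners, N1 and C8, as the atoms to watch on the climb. 25% into the stretch of the path in which the bonds change, the electronic energy at B3LYP-D3(BJ)/def2-SVP in the gas phase stands at 48.0 kcal/mol above the minimum at the reactant end of the path; C8-C2 is 2.52 Å long (bond order 0.06), C2-N1 is 1.68 Å long (0.78).

Where does the transition state lie? The transition state comes at 55% of the stretch of the path in which the bonds change. What do the same two bonds look like there? 55% into the stretch of the path in which the bonds change, the electronic energy at B3LYP-D3(BJ)/def2-SVP in the gas phase stands at 71.9 kcal/mol above the minimum at the reactant end of the path; C8-C2 is 2.21 Å long (bond order 0.30), C2-N1 is 2.09 Å long (0.31). The climb to this saddle point comes out as a barrier of 71.9 kcal/mol in electronic energy above the minimum at the reactant end of the path at B3LYP-D3(BJ)/def2-SVP in the gas phase. Beside it stands a barrier of 72.4 kcal/mol in electronic energy above the minimum at the reactant end of the path at ωB97M-V/def2-TZVP//B3LYP-D3(BJ)/def2-SVP in the gas phase. The blind forecast of 38.0 kcal/mol for the barrier in electronic energy above the minimum at the reactant end of the path at B3LYP-D3(BJ)/def2-SVP in the gas phase was 33.9 kcal/mol too low. The blind forecast that the transition state would be central holds: judged by how far the bond changes have come, the transition state is central.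

Do C8-C2 and C2-N1 change in one go, or one behind the other? C2-N1 is half changed at 38% of the stretch of the path in which the bonds change, and C8-C2 is half changed at 67% of that stretch. At the transition state, C8-C2 is less advanced than C2-N1. Turning to the sequence, the blind forecast that C8-C2 would change before C2-N1 along the path does not hold: along the path C8-C2 lags behind C2-N1. As for the form of the path, the forecast that the path would run in one stage holds: the path has a single stage.

Now look at the molecule where that stretch stops. 100% into the stretch of the path in which the bonds change, the electronic energy at B3LYP-D3(BJ)/def2-SVP in the gas phase stands at 30.9 kcal/mol above the minimum at the reactant end of the path; C8-C2 is 1.62 Å long (bond order 0.88), C2-N1 is 2.64 Å long (0.04). At 100% of that stretch the path is not yet at its end: the energy there lies 23.8 kcal/mol above the minimum at the product end of the path. For the step as drawn the calculation finds a 7.1 kcal/mol reaction energy in electronic energy between the minima at the two ends of the path at B3LYP-D3(BJ)/def2-SVP in the gas phase. At this level, the step lies uphill of the rough balance that the forecaster expected between the loss at the amide and the new bonds.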